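Look at the ether `[CH2:11]=[CH:7][CH2:10][O:12][c:13]1[cH:6][cH:8][cH:4][c:2](C(F)F)[cH:1]1` before anything else. What sits near the reacting atoms? O12 joins the ring carbon C13 to the allyl chain C10, C7, C11. Next to C13 in the ring stands C1, which bears a hydrogen, and next to C1 stands C2, which bears the difluoromethyl group. In this step C1-C11 forms and O12-C10 breaks. The outcome is `[CH2:10]=[CH:7][CH2:11][C@@H:1]1[C:13](=[O:12])[CH:6]=[CH:8][CH:4]=[C:2]1C(F)F`, in which C13 bears a carbonyl oxygen and C1 has four single bonds, one to hydrogen and one to the allyl group. The transition state has the chair shape.

What would you make of this from the drawings alone? The forecaster reasoned that the new carbonyl group and the new carbon-carbon bond would pay for the weaker carbon-oxygen bond. It expected the loss of the ring's aromatic stabilisation to offset that gain, so the step should release only a small amount of energy. The forecaster thought that the difluoromethyl group next to C1 would push the barrier up somewhat against an unsubstituted ring. It expected a barrier of the kind that calls for forcing heat.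

Now you need energies, and a convention for them: the level is ωB97M-V/def2-TZVP//B3LYP-D3(BJ)/def2-SVP in the gas phase and the energies are given in electronic energy, unless something else is named; a barrier is counted from the reactant at its lowest located minimum. How high is the climb for this chair? The calculation gives a 38.9 kcal/mol barrier in electronic energy above the reactant at its lowest located minimum at ωB97M-V/def2-TZVP//B3LYP-D3(BJ)/def2-SVP in the gas phase. On that height, the blind forecast of 33.0 kcal/mol for the barrier in electronic energy above the reactant at its lowest located minimum at ωB97M-V/def2-TZVP//B3LYP-D3(BJ)/def2-SVP in the gas phase lies 5.9 kcal/mol under the calculated value. The product side comes with an 8.6 kcal/mol reaction energy in electronic energy between the separate, relaxed molecules of the two sides at ωB97M-V/def2-TZVP//B3LYP-D3(BJ)/def2-SVP in the gas phase. The blind forecast of -4.0 kcal/mol for the reaction energy in electronic energy between the separate, relaxed molecules of the two sides at ωB97M-V/def2-TZVP//B3LYP-D3(BJ)/def2-SVP in the gas phase lies 12.6 kcal/mol under the calculated value.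

From where do you count? Take the other starting point and you find a 38.2 kcal/mol barrier in electronic energy above the minimum at the reactant end of the path at ωB97M-V/def2-TZVP//B3LYP-D3(BJ)/def2-SVP in the gas phase.

What do other levels say for the same geometries? Set side by side, keeping the structures of the saddle point and of the minima on both sides as B3LYP-D3(BJ)/def2-SVP gave them, the barrier in electronic energy above the reactant at its lowest located minimum in the gas phase is 32.6 kcal/mol at B3LYP-D3(BJ)/def2-SVP, 34.5 kcal/mol at B3LYP/6-31G(d), 30.9 kcal/mol at B3LYP-D3(BJ)/6-31G(d) and 38.9 kcal/mol at ωB97M-V/def2-TZVP. Against the geometry's own level, in electronic energy in the gas phase, the change from B3LYP-D3(BJ)/def2-SVP to B3LYP/6-31G(d)//B3LYP-D3(BJ)/def2-SVP raises the barrier, counted from the reactant at its lowest located minimum, by 2.0 kcal/mol. For the remaining one, in electronic energy in the gas phase, the change from B3LYP-D3(BJ)/def2-SVP to B3LYP-D3(BJ)/6-31G(d)//B3LYP-D3(BJ)/def2-SVP lowers the barrier, counted from the reactant at its lowest located minimum, by 1.7 kcal/mol.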